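`CC[C@@:3]1(c2ccccc2F)[CH2:8][C:9](=O)[O:5]1>>CC[C:3](c1ccccc1F)=[CH2:8].O=[C:9]=[O:5]`

`CC[C@@:3]1(c2cc(F)cc(F)c2)[CH2:8][C:9](=O)[O:5]1>>CC[C:3](c1cc(F)cc(F)c1)=[CH2:8].O=[C:9]=[O:5]`

The pair shown is made of two reactions of a single class: from left to right as drawn, a loss of carbon dioxide from a beta-lactone ([2+2] cycloreversion to an alkene) each time.

Both the 2-fluorophenyl member and the 3,5-difluorophenyl member have on the left-hand side a single molecule built on the same four-membered ring of C3, C8, C9 and O5. In that ring, C3 carries an ethyl group and a fluorinated phenyl ring, C8 is a methylene carbon, C9 is a carbonyl carbon, and O5 links C9 to C3. The right-hand side of each member holds two molecules: carbon dioxide, made of C9, O5 and the carbonyl oxygen, and an alkene with C8 as its methylene end and C3 as the carbon bearing the ethyl group and the ring. Two bonds of the ring are gone on the right-hand side: C8-C9 breaks and C3-O5 breaks. C8-C3 rises to a double bond, and O5-C9 rises to a double bond. The one group that is changed is the fluorinated phenyl ring. It is bonded to C3, an atom whose bonds change, on both sides of each reaction. In the 2-fluorophenyl member, one fluorine stands on a ring carbon adjacent to the carbon attached to C3. In the 3,5-difluorophenyl member, two fluorines stand on the ring carbons at positions three and five, counted from the carbon attached to C3 as position one. No fluorine stands on an atom whose bonds change or next to one.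

Lower means more negative or less positive, and a lower member is named only where the two differ by more than 1.0 kcal/mol; what is compared throughout is the electronic reaction energy at B3LYP-D3(BJ)/def2-SVP; the same structures, those optimised in the gas phase, are used in both media; for both members the reaction energy is taken between the separate, relaxed molecules of the two sides, right-hand side less left-hand side. Taken in the gas phase, the reaction energy is -5.9 kcal/mol in the 2-fluorophenyl member's case and -7.7 kcal/mol in the 3,5-difluorophenyl member's, so that the 3,5-difluorophenyl member lies 1.8 kcal/mol lower. The 2-fluorophenyl member's reaction energy in a conductor-like polarizable continuum model of acetonitrile amounts to -3.7 kcal/mol, the 3,5-difluorophenyl member's to -5.0 kcal/mol; the difference comes to 1.3 kcal/mol, and the lower value belongs to the 3,5-difluorophenyl member. Subtracting the 2-fluorophenyl member's reaction energy from the 3,5-difluorophenyl member's gives the energy of a formal exchange: the 3,5-difluorophenyl member's reaction forwards, the 2-fluorophenyl member's backwards. The step from the gas phase to the conductor-like model of acetonitrile changes the reaction energy of the 2-fluorophenyl member by +2.2 kcal/mol and that of the 3,5-difluorophenyl member by +2.7 kcal/mol; the difference reads -1.8 kcal/mol in the gas phase and -1.3 kcal/mol in the conductor-like model of acetonitrile and so changes by 0.5 kcal/mol. For this class the count runs over 196 pairs, which draw on 106 reactions: one reaction energy shifts by 2.7 kcal/mol and a pair's difference by 0.6 kcal/mol (median sizes); in eight pairs out of ten the difference changes by 1.0 kcal/mol at most; of 140 pairs with a lower member in the gas phase, that member is still the lower in the conductor-like model of acetonitrile in 120, the other one in none, and the call is too close in 20; that count includes this pair. If a further pair from the class is to be judged, estimate the difference in the conductor-like model of acetonitrile by the one in the gas phase; eight times out of ten the two lie within 1.0 kcal/mol; in 120 of the 140 ranked pairs the lower member stays the same; the 0.6 kcal/mol of a difference compares with 2.7 kcal/mol for a reaction energy on its own: at least double; the 1.0 kcal/mol reflects how the differences scatter, not how accurate the continuum model is. Carried over unchanged, this pair's difference would be off by 0.5 kcal/mol, within the 1.0 kcal/mol allowed; the ranking is the same both times: the 3,5-difluorophenyl member lies lower in the gas phase and in the conductor-like model of acetonitrile.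

How often such an estimate holds was counted on some computed cases of the class; for further cases it may hold less often.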